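I start with what is drawn. The ring is `Br[c:5]1o[cH:6][cH:2][cH:7]1`, five-membered, with an oxygen between C5 and C6. Bromine sits on C5. C6, C2 and C7 each carry a hydrogen. The partner is `N#C[CH:1]=[CH2:4]`: the cyano group sits on C1, and C4 is a plain methylene end. The product is `N#C[C@H:1]1[C@@:5]2(Br)O[C@H:6]([CH:2]=[CH:7]2)[CH2:4]1`. I read the changes off the drawings. C5-C1 forms. C6-C4 forms. C7-C2 rises to a double bond. C1-C4, C5-C7 and C6-C2 each drop to a single bond. The reacting atoms close a ring of six atoms at the transition state, and the path is the exo one.

What height would one expect? The forecaster reasoned that the furan ring is the electron-rich partner and that the cyano group makes the alkene electron-poor. It reasoned that this pairing should help. The forecaster argued that the furan would pay for giving up its ring stabilization, so the barrier should stay well off the ground. The forecaster thought the same loss would keep the release of energy small, since two pi bonds become two sigma bonds while that stabilization goes. Bromine and the cyano group were expected to change this only slightly.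

Now I need a convention: barriers are counted from the separated molecules; unless something else is named they are given in electronic energy, in the gas phase, at ωB97M-V/def2-TZVP//B3LYP-D3(BJ)/def2-SVP. For the saddle point I get a barrier of 20.1 kcal/mol in electronic energy above the separated molecules at ωB97M-V/def2-TZVP//B3LYP-D3(BJ)/def2-SVP in the gas phase. On the climb, the blind forecast of 23.0 kcal/mol for the barrier in electronic energy above the separated molecules at ωB97M-V/def2-TZVP//B3LYP-D3(BJ)/def2-SVP in the gas phase came out 2.9 kcal/mol too high. Across the whole step I find a -15.5 kcal/mol reaction energy in electronic energy between the separate, relaxed molecules of the two sides at ωB97M-V/def2-TZVP//B3LYP-D3(BJ)/def2-SVP in the gas phase. The blind forecast of -12.0 kcal/mol for the reaction energy in electronic energy between the separate, relaxed molecules of the two sides at ωB97M-V/def2-TZVP//B3LYP-D3(BJ)/def2-SVP in the gas phase came out 3.5 kcal/mol too high.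

Next, the kind of energy. Zero-point energy is the vibrational energy a molecule keeps even in its lowest state. With it, going from electronic energy to electronic energy with zero-point energy at B3LYP-D3(BJ)/def2-SVP in the gas phase raises the barrier, counted from the separated molecules, by 1.4 kcal/mol. For the enthalpy, going from electronic energy to enthalpy at B3LYP-D3(BJ)/def2-SVP in the gas phase moves the barrier, counted from the separated molecules, by 0.6 kcal/mol, which counts as about the same. Free energy comes next: going from electronic energy to free energy (harmonic, 1 atm) at B3LYP-D3(BJ)/def2-SVP in the gas phase raises the barrier, counted from the separated molecules, by 14.3 kcal/mol. Treating the low modes separately, I arrive at a barrier of 34.7 kcal/mol in free energy (low modes after Grimme, 1 atm) above the separated molecules at ωB97M-V/def2-TZVP//B3LYP-D3(BJ)/def2-SVP in the gas phase. The other standard state brings a barrier of 32.8 kcal/mol in free energy (low modes after Grimme, 1 M) above the separated molecules at ωB97M-V/def2-TZVP//B3LYP-D3(BJ)/def2-SVP in the gas phase.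

Then the level of theory: with the saddle point and the minima on both sides kept as optimised at B3LYP-D3(BJ)/def2-SVP, the barrier in electronic energy above the separated molecules in the gas phase comes to 15.7 kcal/mol at B3LYP-D3(BJ)/def2-SVP, 23.4 kcal/mol at B3LYP/6-31G(d), 19.9 kcal/mol at M06-2X/def2-TZVP, 18.8 kcal/mol at ωB97X-D/def2-SVP and 20.1 kcal/mol at ωB97M-V/def2-TZVP.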